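Which bonds have to be made and broken in `FC(F)(F)[C:3]1=[N:8][C@H:2](F)[CH2:5]1>>FC(F)(F)[C:3](=[CH2:5])/[N:8]=[CH:2]/F`? Read from the drawing, C5-C2 is the one bond that breaks, and no two separate atoms become newly bonded. C5-C3 rises to a double bond. N8-C2 rises to a double bond as well, while C3-N8 drops to a single bond.

The reactant carries a ring of four atoms. Of the four links in that ring, three survive in some form, and the link between C5 and C2 is lost. A chain remains, with a methylene end at C5, the trifluoromethyl group on C3 and the fluorine on C2. The chain runs C5, C3, N8, C2, with a double bond at each end and a single bond in the middle.

The step drawn here, read from left to right, is a four-electron ring opening of a 1-azetine.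

How high is the pass between the ring and the chain? One saddle point can carry several numbers, all correct, so the way of counting has to be named. What follows is electronic energy at ωB97M-V/def2-TZVP on geometries from B3LYP-D3(BJ)/def2-SVP in the gas phase wherever nothing else is named, with each barrier counted from the reactant at its lowest located minimum. On that footing the step faces a barrier of 29.6 kcal/mol in electronic energy above the reactant at its lowest located minimum at ωB97M-V/def2-TZVP//B3LYP-D3(BJ)/def2-SVP in the gas phase.

Does that height stay put when the method changes? Keep the structures as they stand and compute their energies anew. Keeping the structures of the saddle point and of the minima on both sides as B3LYP-D3(BJ)/def2-SVP gave them, the barrier in electronic energy above the reactant at its lowest located minimum in the gas phase is 26.6 kcal/mol at B3LYP-D3(BJ)/def2-SVP, 29.8 kcal/mol at M06-2X/6-311+G(d,p), 28.6 kcal/mol at PBE0-D3(BJ)/def2-TZVP, 30.9 kcal/mol at ωB97X-D/6-311+G(d,p) and 29.6 kcal/mol at ωB97M-V/def2-TZVP.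

How far does each method sit from the one that built the geometries? In electronic energy in the gas phase, the change from B3LYP-D3(BJ)/def2-SVP to M06-2X/6-311+G(d,p)//B3LYP-D3(BJ)/def2-SVP raises the barrier, counted from the reactant at its lowest located minimum, by 3.2 kcal/mol. Next, in electronic energy in the gas phase, the change from B3LYP-D3(BJ)/def2-SVP to PBE0-D3(BJ)/def2-TZVP//B3LYP-D3(BJ)/def2-SVP raises the barrier, counted from the reactant at its lowest located minimum, by 2.0 kcal/mol. For the third comparison, in electronic energy in the gas phase, the change from B3LYP-D3(BJ)/def2-SVP to ωB97X-D/6-311+G(d,p)//B3LYP-D3(BJ)/def2-SVP raises the barrier, counted from the reactant at its lowest located minimum, by 4.3 kcal/mol.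

Does a surrounding medium move the barrier? The calculation covers four cases, two solvents in two continuum models each. Going from the gas phase to a conductor-like polarizable continuum model of acetonitrile at B3LYP-D3(BJ)/def2-SVP, in electronic energy, moves the barrier, counted from the reactant at its lowest located minimum, by 0.5 kcal/mol, which counts as about the same. With the other model of that solvent, going from the gas phase to the SMD (solvation model based on density) continuum model of acetonitrile at B3LYP-D3(BJ)/def2-SVP, in electronic energy, raises the barrier, counted from the reactant at its lowest located minimum, by 1.7 kcal/mol. Turning to the second solvent, going from the gas phase to a conductor-like polarizable continuum model of toluene at B3LYP-D3(BJ)/def2-SVP, in electronic energy, moves the barrier, counted from the reactant at its lowest located minimum, by 0.3 kcal/mol, which counts as about the same. With its other model, going from the gas phase to the SMD (solvation model based on density) continuum model of toluene at B3LYP-D3(BJ)/def2-SVP, in electronic energy, raises the barrier, counted from the reactant at its lowest located minimum, by 1.2 kcal/mol.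

Where does the step lead, once C5-C2 is lost and the chain stands open? The path ends with a -13.2 kcal/mol reaction energy in electronic energy between the minima at the two ends of the path at B3LYP-D3(BJ)/def2-SVP in the gas phase. The step has a -9.0 kcal/mol reaction energy in electronic energy between the minima at the two ends of the path at ωB97M-V/def2-TZVP//B3LYP-D3(BJ)/def2-SVP in the gas phase.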